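Bonds to make and break in `CS[C:7](=[S:6])[O:2][C@@H:9](C)[CH2:8]C#N>>CS[C:7]([SH:6])=[O:2].C/[CH:9]=[CH:8]/C#N`: H8-S6 forms, while H8-C8 and C9-O2 break.

The step drawn here, read from left to right, is a Chugaev elimination.

Left side first: `CS[C:7](=[S:6])[O:2][C@@H:9](C)[CH2:8]C#N` is one molecule, a dithiocarbonate. C7 carries S6 by a double bond, and it also carries a methylthio group and O2 by single bonds. O2 links C7 to C9. C9 is a stereocentre as drawn and bears a methyl group, one hydrogen, O2 and C8. C8 is a methylene carbon standing between C9 and the cyano group, and H8 is one of its two hydrogens.

Reading along the atoms gives a chain: S6 on C7, C7 on O2, O2 on C9, C9 on C8, C8 on H8. The thione sulfur S6 stands at one end of this chain and H8 at the other. At the saddle point these reacting atoms form a ring of six atoms.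

Three further bonds change their order. C8-C9 rises to a double bond. O2-C7 rises to a double bond. C7-S6 drops to a single bond. Breaking C9-O2 cuts the one molecule into two, so the right side holds two structures.

In `CS[C:7](=[O:2])[SH:6]`, C7 now bears O2 as a carbonyl oxygen, the methylthio group, and S6, which has become a thiol sulfur carrying the former H8. In `C/[CH:9]=[CH:8]/C#N`, a new alkene, C8 bears the cyano group and one hydrogen, C9 bears the methyl group and one hydrogen, and the two groups are drawn trans across the double bond.

B3LYP-D3(BJ)/def2-SVP for energies, geometries and harmonic frequencies alike, an ideal gas at 298.15 K and 1 atm; in this class one molecule passes through the saddle point, and barriers count from the reactant at its lowest located minimum.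

Added here are the changes in zero-point energy and thermal enthalpy and the entropy term, which is minus the temperature times the change in entropy.

A correction of -5.5 kcal/mol leads from 36.0 kcal/mol in electronic energy to 30.5 kcal/mol in free energy.

The entropy term alone comes to -0.7 kcal/mol: a single molecule keeps its translation and nearly all its rotation on the way to the saddle point.

Four in five of 109 counted reactions of the class show a correction from -5.9 kcal/mol to -3.2 kcal/mol, median -4.8 kcal/mol; here it lies inside that range.

Among these reactions a correction of -4.8 kcal/mol brought the electronic barrier to the one in free energy, within a margin of 1.6 kcal/mol, in at least four cases in five.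

What the median correction gives here, 31.2 kcal/mol, misses the computed 30.5 kcal/mol by 0.7 kcal/mol: inside the margin.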